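Nothing here is taken on trust, so begin at the reactant end of the path, with what the drawing shows. Two molecules stand there. One is `CC(=O)c1cc[n:4]cc1`, a six-membered ring with the nitrogen N4 in it and an acetyl group on the ring carbon opposite N4. The other is `C[C@:9]1(C(F)(F)F)[O:1][O:7]1`, a three-membered ring of C9, O1 and O7, in which C9 also carries a methyl group and a trifluoromethyl group. O1 and O7 are bonded to each other and each is bonded to C9. N4 carries no oxygen on this side of the arrow.

The whole step as drawn is `CC(=O)c1cc[n:4]cc1.C[C@:9]1(C(F)(F)F)[O:1][O:7]1>>CC(=O)c1cc[n+:4]([O-:1])cc1.C[C:9](C(F)(F)F)=[O:7]`. The step drawn here, read from left to right, is an oxidation of a pyridine at nitrogen to its N-oxide by a dioxirane.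

What must happen can be read from the two sides of that arrow. N4-O1 forms. O1-O7 breaks. O1-C9 breaks. O7-C9 rises to a double bond, and C9 ends as the carbonyl carbon of `C[C:9](=[O:7])C(F)(F)F`. O1 ends on N4 in `CC(=O)c1cc[n+:4]([O-:1])cc1`, where N4 bears a formal positive charge and O1 a formal negative one. All of N4-O1, O1-O7 and O1-C9 meet at O1. The drawing leaves open where the transition state lies and how those bonds share out the path.

One convention first: what follows is electronic energy at B3LYP-D3(BJ)/def2-SVP in the gas phase, with each barrier counted from the complex of the two partners, wherever nothing else is named. Likewise, by bond order is meant the Wiberg bond order in the IAO basis, by charge the IAO charge.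

Now look at the distance from N4 to O1 and at the two ring bonds of O1. At 3% of the stretch of the path in which the bonds change, the electronic energy at B3LYP-D3(BJ)/def2-SVP in the gas phase is 4.8 kcal/mol above the complex of the two partners, with N4-O1 at 2.23 Å (bond order 0.10), O1-O7 at 1.57 Å (0.86), O1-C9 at 1.37 Å (0.95).

Where on that stretch does the transition state lie? The transition state lies at 43% of the stretch of the path in which the bonds change. How far have the bonds at O1 come there, counted by bond order? The three forming and breaking bonds have made 35% of their change in bond order at the transition state, on average: by that measure (under 40% early, over 60% late) it is early; where it lies on the way, in per cent of the stretch, is another measure. How high is the climb to that saddle point? The calculation gives a 10.4 kcal/mol barrier at B3LYP-D3(BJ)/def2-SVP in the gas phase, in electronic energy, above the complex of the two partners. Beside it stands a 19.2 kcal/mol barrier at ωB97M-V/def2-TZVP//B3LYP-D3(BJ)/def2-SVP in the gas phase, in electronic energy, above the complex of the two partners.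

Now the two bonds that O1 gives up. Does one of them change before the other? Along the path O1-O7 changes before O1-C9. How far along the stretch does each reach the midpoint of its change? O1-O7 has made half of its change by 40% of the stretch of the path in which the bonds change, and O1-C9 has made half of its change by 67% of that stretch. The path has a single stage.

Look once more at O1. What is left of O1-O7 and O1-C9 at the close of the stretch, and what of N4-O1? At 99% of the stretch of the path in which the bonds change, the electronic energy at B3LYP-D3(BJ)/def2-SVP in the gas phase is 28.8 kcal/mol below the complex of the two partners, with N4-O1 at 1.27 Å (bond order 1.23), O1-O7 at 2.48 Å (0.05), O1-C9 at 2.05 Å (0.14). The point at 99% of that stretch is not the path's end: its energy stands 12.2 kcal/mol above the minimum at the product end of the path. The step as drawn has a reaction energy of -41.0 kcal/mol at B3LYP-D3(BJ)/def2-SVP in the gas phase, in electronic energy, between the minima at the two ends of the path.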